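The bonds to make and break can be read from `Br/[CH:7]=[CH:5]\[CH2:1][N:6]=[N+:9]=[N-:3]>>Br[C@H:7]([N:3]=[N+:9]=[N-:6])[CH:5]=[CH2:1]`: N3-C7 forms and N6-C1 breaks. N6, N9 and N3 make up a chain of three nitrogens. In the reactant N6 is bonded to C1 and N3 stands at the free end, while C7 carries the bromine. In the product N3 is bonded to C7, and N6 stands at the free end. Along the carbon chain, C1-C5 rises to a double bond and C5-C7 drops to a single bond. The step drawn here, read from left to right, is a [3,3]-sigmatropic shift of an allylic azide (Winstein rearrangement).

How high is the saddle point of this step, and where does the step end? The saddle point and the minima on both sides were optimised at B3LYP-D3(BJ)/def2-SVP. The setting, unless another is named: electronic energy, B3LYP-D3(BJ)/def2-SVP, the gas phase, with a barrier measured from the reactant at its lowest located minimum. For this shift of the nitrogen chain, the calculation finds a barrier that comes to 28.6 kcal/mol in electronic energy above the reactant at its lowest located minimum at B3LYP-D3(BJ)/def2-SVP in the gas phase. Across the whole step it has a reaction energy of -0.9 kcal/mol in electronic energy between the reactant and the product, each at its lowest located minimum at B3LYP-D3(BJ)/def2-SVP in the gas phase.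

What becomes of these numbers when the functional stays and the basis set is exchanged? Every further level is a single point on the structures already optimised. The first such single point yields a barrier that comes to 26.4 kcal/mol in electronic energy above the reactant at its lowest located minimum at B3LYP-D3(BJ)/def2-TZVP//B3LYP-D3(BJ)/def2-SVP in the gas phase. Beside it stands a reaction energy of -1.4 kcal/mol in electronic energy between the reactant and the product, each at its lowest located minimum at B3LYP-D3(BJ)/def2-TZVP//B3LYP-D3(BJ)/def2-SVP in the gas phase. Going from B3LYP-D3(BJ)/def2-SVP to B3LYP-D3(BJ)/def2-TZVP//B3LYP-D3(BJ)/def2-SVP, in electronic energy in the gas phase, lowers the barrier, counted from the reactant at its lowest located minimum, by 2.2 kcal/mol.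

And when the basis set of the optimisation stays and the functional is exchanged? Here the computed result is a barrier that comes to 31.9 kcal/mol in electronic energy above the reactant at its lowest located minimum at PBE0-D3(BJ)/def2-SVP//B3LYP-D3(BJ)/def2-SVP in the gas phase. For the two ends of the step there is a reaction energy of 0.0 kcal/mol in electronic energy between the reactant and the product, each at its lowest located minimum at PBE0-D3(BJ)/def2-SVP//B3LYP-D3(BJ)/def2-SVP in the gas phase. Going from B3LYP-D3(BJ)/def2-SVP to PBE0-D3(BJ)/def2-SVP//B3LYP-D3(BJ)/def2-SVP, in electronic energy in the gas phase, raises the barrier, counted from the reactant at its lowest located minimum, by 3.3 kcal/mol.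

Two levels are left, each pairing a functional of its own with the basis set of that first single point. What does M06-2X/def2-TZVP give for this saddle point? The answer is a barrier that comes to 31.4 kcal/mol in electronic energy above the reactant at its lowest located minimum at M06-2X/def2-TZVP//B3LYP-D3(BJ)/def2-SVP in the gas phase, and the step as a whole comes with a reaction energy of -0.7 kcal/mol in electronic energy between the reactant and the product, each at its lowest located minimum at M06-2X/def2-TZVP//B3LYP-D3(BJ)/def2-SVP in the gas phase. Going from B3LYP-D3(BJ)/def2-SVP to M06-2X/def2-TZVP//B3LYP-D3(BJ)/def2-SVP, in electronic energy in the gas phase, raises the barrier, counted from the reactant at its lowest located minimum, by 2.8 kcal/mol.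

What remains is ωB97M-V/def2-TZVP, on the same structures once again. For the saddle point, this single point returns a barrier that comes to 30.7 kcal/mol in electronic energy above the reactant at its lowest located minimum at ωB97M-V/def2-TZVP//B3LYP-D3(BJ)/def2-SVP in the gas phase. Reactant and product are separated by a reaction energy of -0.8 kcal/mol in electronic energy between the reactant and the product, each at its lowest located minimum at ωB97M-V/def2-TZVP//B3LYP-D3(BJ)/def2-SVP in the gas phase. Going from B3LYP-D3(BJ)/def2-SVP to ωB97M-V/def2-TZVP//B3LYP-D3(BJ)/def2-SVP, in electronic energy in the gas phase, raises the barrier, counted from the reactant at its lowest located minimum, by 2.1 kcal/mol.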